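Take the drawn structures in front of you: `C[C@@H:4]1[CH:9]=[C:7]([N+](=O)[O-])[CH2:3][N:8]=[N:6]1>>C/[CH:4]=[CH:9]/[C:7]([N+](=O)[O-])=[CH2:3].[N:8]#[N:6]`. What sits on the reacting atoms? C4 carries a methyl group and a hydrogen and is bonded to N6. C3 is a methylene carbon bonded to N8. C7, next to C3, carries the nitro group, and C9, between C7 and C4, carries one hydrogen. N6 and N8 share a double bond, C9 and C7 share another, and the six-membered ring closes through C3 and C4. On the right of the arrow that ring is gone.

Which bonds have to change? C4-N6 breaks and C3-N8 breaks. C4-C9 rises to a double bond, C7-C3 rises to a double bond, and C9-C7 drops to a single bond. N8-N6 becomes the triple bond of dinitrogen.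

As drawn, from left to right, this step is a retro-Diels-Alder loss of dinitrogen from a 3,6-dihydropyridazine to a diene.

Two questions are open. How high is the barrier of this step, and how far does that number differ from level to level? The saddle point and the minima on both sides were optimised at B3LYP-D3(BJ)/def2-SVP in gas phase, and every other level you meet here is a single point on those geometries. What follows is electronic energy at B3LYP-D3(BJ)/def2-SVP in the gas phase wherever nothing else is named, with each barrier counted from the reactant at its lowest located minimum.

So how high is it? The calculation places the step at a 6.6 kcal/mol barrier in electronic energy above the reactant at its lowest located minimum at B3LYP-D3(BJ)/def2-SVP in the gas phase. For the two sides of the arrow you have a reaction energy in electronic energy between the separate, relaxed molecules of the two sides at B3LYP-D3(BJ)/def2-SVP in the gas phase that comes to -29.5 kcal/mol.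

Now the other levels, one at a time. For each, note the barrier, the reaction energy and the shift against the level of the geometry.

Take B3LYP/6-31G(d) next. This single point gives a 6.1 kcal/mol barrier in electronic energy above the reactant at its lowest located minimum at B3LYP/6-31G(d)//B3LYP-D3(BJ)/def2-SVP in the gas phase. Across the arrow it has a reaction energy in electronic energy between the separate, relaxed molecules of the two sides at B3LYP/6-31G(d)//B3LYP-D3(BJ)/def2-SVP in the gas phase that comes to -32.4 kcal/mol. In electronic energy in the gas phase, the change from B3LYP-D3(BJ)/def2-SVP to B3LYP/6-31G(d)//B3LYP-D3(BJ)/def2-SVP moves the barrier, counted from the reactant at its lowest located minimum, by 0.5 kcal/mol, which counts as about the same.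

What about PBE0-D3(BJ)/def2-SVP? Here you read a 10.0 kcal/mol barrier in electronic energy above the reactant at its lowest located minimum at PBE0-D3(BJ)/def2-SVP//B3LYP-D3(BJ)/def2-SVP in the gas phase. The two sides stand at a reaction energy in electronic energy between the separate, relaxed molecules of the two sides at PBE0-D3(BJ)/def2-SVP//B3LYP-D3(BJ)/def2-SVP in the gas phase that comes to -21.8 kcal/mol. In electronic energy in the gas phase, the change from B3LYP-D3(BJ)/def2-SVP to PBE0-D3(BJ)/def2-SVP//B3LYP-D3(BJ)/def2-SVP raises the barrier, counted from the reactant at its lowest located minimum, by 3.5 kcal/mol.

Now change the basis set and turn to PBE0-D3(BJ)/def2-TZVP. That single point comes out with an 8.9 kcal/mol barrier in electronic energy above the reactant at its lowest located minimum at PBE0-D3(BJ)/def2-TZVP//B3LYP-D3(BJ)/def2-SVP in the gas phase. For the whole step you get a reaction energy in electronic energy between the separate, relaxed molecules of the two sides at PBE0-D3(BJ)/def2-TZVP//B3LYP-D3(BJ)/def2-SVP in the gas phase that comes to -25.6 kcal/mol. In electronic energy in the gas phase, the change from B3LYP-D3(BJ)/def2-SVP to PBE0-D3(BJ)/def2-TZVP//B3LYP-D3(BJ)/def2-SVP raises the barrier, counted from the reactant at its lowest located minimum, by 2.3 kcal/mol.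

One level is left. Its single point has a 10.4 kcal/mol barrier in electronic energy above the reactant at its lowest located minimum at ωB97X-D/6-311+G(d,p)//B3LYP-D3(BJ)/def2-SVP in the gas phase. Across the arrow you find a reaction energy in electronic energy between the separate, relaxed molecules of the two sides at ωB97X-D/6-311+G(d,p)//B3LYP-D3(BJ)/def2-SVP in the gas phase that comes to -31.5 kcal/mol. In electronic energy in the gas phase, the change from B3LYP-D3(BJ)/def2-SVP to ωB97X-D/6-311+G(d,p)//B3LYP-D3(BJ)/def2-SVP raises the barrier, counted from the reactant at its lowest located minimum, by 3.8 kcal/mol.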